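Six atoms form the ring in which the bonds change at the saddle point of the step `O=C(C(F)(F)F)[C:5](=[CH2:1])[CH2:8][CH2:7][C:4](C(=O)C(F)(F)F)=[CH2:9]>>O=C(C(F)(F)F)[C:5]([CH2:1][CH2:9][C:4](C(=O)C(F)(F)F)=[CH2:7])=[CH2:8]`: C1, C5, C8, C7, C4 and C9. Read along the open chain of the reactant, these atoms run from the methylene end C1, through C5, C8, C7 and C4, to the methylene end C9. C1 is double-bonded to C5 and C4 to C9, while C8 and C7 are the two methylene groups in the middle of the chain. C5 and C4 each carry a trifluoroacetyl group. C1-C9 forms and C8-C7 breaks. C5-C8 rises to a double bond, C7-C4 rises to a double bond, C1-C5 drops to a single bond and C4-C9 drops to a single bond. As drawn, from left to right, this step is a Cope rearrangement. The molecules on the two sides of this step are the same, though atoms have changed places: the step is degenerate.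

The saddle point and the minima on both sides were optimised at B3LYP-D3(BJ)/def2-SVP in the gas phase; each further level in this discussion is a single point on those structures. The discussion concerns this saddle point and its two minima, and it offers no ranking of the levels. What remains open is a matter of numbers. How far does the barrier differ when the basis set is changed? How far does it differ when another functional is used? And what do the two ends of the path give at each level?

Throughout, unless something else is named, barriers are counted from the reactant at its lowest located minimum and given in electronic energy, in the gas phase, at B3LYP-D3(BJ)/def2-SVP. For the first single point, from B3LYP-D3(BJ)/def2-SVP to B3LYP/6-31G(d)//B3LYP-D3(BJ)/def2-SVP the barrier, counted from the reactant at its lowest located minimum, falls by 1.4 kcal/mol; both barriers are in electronic energy in the gas phase. For the second, from B3LYP-D3(BJ)/def2-SVP to B3LYP-D3(BJ)/def2-TZVP//B3LYP-D3(BJ)/def2-SVP the barrier, counted from the reactant at its lowest located minimum, moves by 0.5 kcal/mol: the two values count as about the same; both barriers are in electronic energy in the gas phase. With the first of the two remaining levels, from B3LYP-D3(BJ)/def2-SVP to ωB97M-V/def2-TZVP//B3LYP-D3(BJ)/def2-SVP the barrier, counted from the reactant at its lowest located minimum, rises by 6.4 kcal/mol; both barriers are in electronic energy in the gas phase. And with the second of them, from B3LYP-D3(BJ)/def2-SVP to ωB97X-D/def2-TZVP//B3LYP-D3(BJ)/def2-SVP the barrier, counted from the reactant at its lowest located minimum, rises by 3.8 kcal/mol; both barriers are in electronic energy in the gas phase.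

In absolute terms, the barrier in electronic energy above the reactant at its lowest located minimum in the gas phase, always with the saddle point and the minima on both sides as optimised at B3LYP-D3(BJ)/def2-SVP, comes to 21.2 kcal/mol at B3LYP-D3(BJ)/def2-SVP, 19.8 kcal/mol at B3LYP/6-31G(d), 21.7 kcal/mol at B3LYP-D3(BJ)/def2-TZVP, 27.6 kcal/mol at ωB97M-V/def2-TZVP and 25.0 kcal/mol at ωB97X-D/def2-TZVP.

The last question concerns the ends of the path, where the calculation gives a reaction energy of 0.0 kcal/mol at B3LYP-D3(BJ)/def2-SVP in the gas phase, in electronic energy, between the reactant and the product, each at its lowest located minimum. The first two single points on those minima give a reaction energy of 0.0 kcal/mol at B3LYP/6-31G(d)//B3LYP-D3(BJ)/def2-SVP in the gas phase, in electronic energy, between the reactant and the product, each at its lowest located minimum and a reaction energy of 0.0 kcal/mol at B3LYP-D3(BJ)/def2-TZVP//B3LYP-D3(BJ)/def2-SVP in the gas phase, in electronic energy, between the reactant and the product, each at its lowest located minimum. The remaining two levels give a reaction energy of 0.0 kcal/mol at ωB97M-V/def2-TZVP//B3LYP-D3(BJ)/def2-SVP in the gas phase, in electronic energy, between the reactant and the product, each at its lowest located minimum and a reaction energy of 0.0 kcal/mol at ωB97X-D/def2-TZVP//B3LYP-D3(BJ)/def2-SVP in the gas phase, in electronic energy, between the reactant and the product, each at its lowest located minimum.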